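A: Here is the step as drawn: `C[N:8]1[C:6](=[O:1])[C:9](=O)[C:3](Cl)=[C:7]1c1c(F)c(F)c(F)c(F)c1F>>C/[N:8]=[C:7](\c1c(F)c(F)c(F)c(F)c1F)[C:3](Cl)=[C:9]=O.[C-:6]#[O+:1]`. The reactant has a five-membered ring. N8 carries a methyl group, C3 a chlorine, C6 and C9 a carbonyl oxygen each, and C7 the pentafluorophenyl group.

B: And the partner?

A: `C[N:8]1[C:6](=[O:1])[C:9](=O)[C:3](Cl)=[C:7]1c1ccncc1` has the same ring, with the 4-pyridyl group on C7.

B: What happens to the ring?

A: N8-C6 and C6-C9 break, and C6 leaves with O1 as carbon monoxide. N8-C7 rises to a double bond, C9-C3 rises to a double bond, C6-O1 rises to a triple bond, and C3-C7 drops to a single bond. What remains is `C/N=C(/C(Cl)=C=O)c1c(F)c(F)c(F)c(F)c1F`.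

B: Where does the varied group sit relative to all that?

A: It sits on C7. C7 keeps all its neighbours, and it is bonded to N8, an end of a breaking bond.

B: What would one guess from the structures alone?

A: The forecaster mistakenly pictured the 4-pyridyl group lying nearly coplanar with the ring and conjugated with it, when in fact the flanking N-methyl group and chlorine force a marked twist that weakens the conjugation. From its coplanar picture, the forecaster expected part of that stabilisation to be lost at the transition state, and that loss would raise the barrier a little. The forecaster thought the two ortho fluorines would twist the pentafluorophenyl group roughly perpendicular to the ring. It reasoned that this twisted group would give little conjugation in either state. It expected the twisted group to gain room during the ring opening. The forecaster concluded that the pentafluorophenyl member would have the lower barrier by a small margin.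

B: Now the two barriers.

A: Energies are given in electronic energy at ωB97M-V/def2-TZVP//B3LYP-D3(BJ)/def2-SVP in the gas phase, unless something else is named, and a barrier is counted from the reactant at its lowest located minimum. The blind forecast that the pentafluorophenyl member would have the lower barrier holds: the barrier in electronic energy above the reactant at its lowest located minimum at ωB97M-V/def2-TZVP//B3LYP-D3(BJ)/def2-SVP in the gas phase for the 4-pyridyl member, 46.9 kcal/mol, is higher than that for the pentafluorophenyl member, 45.6 kcal/mol.

B: And the gap between them?

A: The barrier in electronic energy above the reactant at its lowest located minimum at ωB97M-V/def2-TZVP//B3LYP-D3(BJ)/def2-SVP in the gas phase of the 4-pyridyl member lies 1.3 kcal/mol above that of the pentafluorophenyl member. The blind forecast of 1.5 kcal/mol for the gap by which the pentafluorophenyl member would lie below the other, both barriers taken in electronic energy above the reactant at its lowest located minimum at ωB97M-V/def2-TZVP//B3LYP-D3(BJ)/def2-SVP in the gas phase, came out 0.2 kcal/mol too large, which counts as a hit.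

B: The group sits on C7, and N8 is bonded to C7. What does N8-C6 look like at the two transition states, and what of C6-C9?

A: Bond orders are Wiberg bond orders in the IAO basis, at B3LYP-D3(BJ)/def2-SVP. The two members are about the same in the N8-C6 distance, the share of its change in bond order that N8-C6 has made and the share of its change in bond order that C6-C9 has made, all at the transition state.

B: What are the lengths themselves?

A: The optimised structures have lengths of 2.17 Å for N8-C6 and 2.27 Å for C6-C9 at the transition state of the pentafluorophenyl member and lengths of 2.17 Å for N8-C6 and 2.30 Å for C6-C9 at the transition state of the 4-pyridyl member.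

B: Where on the path do these saddle points sit?

A: The transition state is late in both members.

B: And where does the step end?

A: The reaction energy in electronic energy between the separate, relaxed molecules of the two sides at ωB97M-V/def2-TZVP//B3LYP-D3(BJ)/def2-SVP in the gas phase for the pentafluorophenyl member, 33.5 kcal/mol, is lower than that for the 4-pyridyl member, 35.4 kcal/mol.

B: What do the barriers look like at the level used for the geometries?

A: The barrier in electronic energy above the reactant at its lowest located minimum at B3LYP-D3(BJ)/def2-SVP in the gas phase for the 4-pyridyl member, 49.9 kcal/mol, is higher than that for the pentafluorophenyl member, 48.2 kcal/mol.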